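`C[C@@:6]1(c2ccccc2)[CH2:1][CH:2]=[N:3]1>>C/[C:6](c1ccccc1)=[N:3]\[CH:2]=[CH2:1]`

`C[C@@:6]1(C#N)[CH2:1][CH:2]=[N:3]1>>C/[C:6](C#N)=[N:3]\[CH:2]=[CH2:1]`

The pair shown is made of two reactions of a single class: from left to right as drawn, a four-electron ring opening of a 1-azetine each time.

Same in the phenyl member and the cyano member: the left-hand side is a four-membered ring of three carbons and one nitrogen, the right-hand side an open chain. The labels are the same too. On the left, the ring runs C6, C1, C2, N3 and back to C6, with C1 a methylene, C2-N3 the ring's double bond, and a methyl group plus one other group on C6. On the right, the chain runs C1, C2, N3, C6, with C1 a methylene end. Bond changes, once for both members: C1-C6 breaks, and the ring is gone. C1-C2 rises to a double bond. N3-C6 rises to a double bond. C2-N3 drops to a single bond. Every pair of atoms bonded on the right is already bonded on the left. The one group that changes from member to member is that other group on C6: phenyl in the phenyl member, cyano in the cyano member. It sits directly on an atom whose bonds change, on both sides: on the left, C6 is the ring carbon bonded to C1 and N3; on the right, C6 is the carbon double-bonded to N3.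

The same structures, those optimised in the gas phase, are used in both media; right-hand side less left-hand side, taken between the reactant and the product, each at its lowest located minimum: that is either member's reaction energy; what is compared throughout is the electronic reaction energy at B3LYP-D3(BJ)/def2-SVP; lower means more negative or less positive, and a lower member is named only where the two differ by more than 1.0 kcal/mol. In the gas phase, -12.4 kcal/mol is computed as the reaction energy of the phenyl member, -9.4 kcal/mol as that of the cyano member; the difference comes to 3.0 kcal/mol, and the lower value belongs to the phenyl member. For the reaction energy in a conductor-like polarizable continuum model of toluene the calculation returns -12.2 kcal/mol for the phenyl member and -8.8 kcal/mol for the cyano member, so that the phenyl member lies 3.4 kcal/mol lower. The cyano member's reaction energy less the phenyl member's equals the energy of an exchange on paper, in which the cyano member's reaction runs forwards and the phenyl member's backwards. From the gas phase to the conductor-like model of toluene, +0.2 kcal/mol is the shift of the phenyl member's reaction energy and +0.6 kcal/mol that of the cyano member's; the difference between the two changes by 0.4 kcal/mol, from +3.0 kcal/mol to +3.4 kcal/mol. For this class the count runs over 313 pairs, which draw on 264 reactions: by size, reaction energies shift by 0.5 kcal/mol in the median and differences change by 0.2 kcal/mol; eight in ten differences change by no more than 0.5 kcal/mol; 232 pairs can be ranked in the gas phase, and in the conductor-like model of toluene the ranking is unchanged in 225, reversed in none and lost, as too close, in 7; this pair was itself counted. For one more pair from the class, take the difference as it stands in the gas phase and use that value in the conductor-like model of toluene: eight pairs out of ten stay within 0.5 kcal/mol; of the 232 ranked pairs the ranking survives in 225; one reaction energy alone shifts by 0.5 kcal/mol in the median, at least double the 0.2 kcal/mol of a difference; the counts compare one setting with the other and give no verdict on the continuum model. Held against that rule, this pair's difference changes by 0.4 kcal/mol, within the rule's 0.5 kcal/mol; in the gas phase as in the conductor-like model of toluene, the lower reaction energy belongs to the phenyl member.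

How often such an estimate holds was counted on some computed cases of the class; for further cases it may hold less often.

B3LYP-D3(BJ)/def2-SVP puts the gas-phase reaction energies too low: on the same geometries ωB97M-V/def2-TZVP gives -5.4 kcal/mol for the phenyl member and -2.5 kcal/mol for the cyano member.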